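`O=[C:4]([N:6]=[N+:5]=[N-:3])[C:2]1(c2cccc(Cl)c2)CC1`

A: Start at the carbonyl carbon, C4: it bears the oxygen, the azide chain through N6, and the ring carbon C2. C2 carries a meta-chlorophenyl group and belongs to a cyclopropane. Along the azide chain, N6 is joined to the central N5, which bears the formal plus charge, and N5 is joined to the terminal N3, which bears the formal minus charge.

B: Write out the whole change for me.

A: As drawn, the reaction is `O=[C:4]([N:6]=[N+:5]=[N-:3])[C:2]1(c2cccc(Cl)c2)CC1>>[N:3]#[N:5].O=[C:4]=[N:6][C:2]1(c2cccc(Cl)c2)CC1`.

B: What becomes of the azide chain?

A: N3 and N5 leave as dinitrogen. N6-N5 breaks, N5-N3 rises to a triple bond, and N6 remains in the organic product.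

B: And the carbonyl carbon?

A: C2-C4 breaks and C2-N6 forms, so the carbon bearing the ring and the aryl group shifts from C4 to N6. C4-N6 rises to a double bond and C4 keeps its oxygen. The organic product is an isocyanate, with C4 standing between the oxygen and N6.

B: Give me the count of bonds.

A: Two bonds break, C2-C4 and N6-N5, and one forms, C2-N6. N6 has two neighbours on each side of the arrow: C4 and N5 on the left, C4 and C2 on the right.

B: Does the cyclopropane open? Does the chlorine take part?

A: The cyclopropane keeps its three carbons on both sides of the arrow, and the chlorine stays on the phenyl ring. C2 holds the aryl group and both ring bonds throughout, and its remaining bond changes partner. The formal charges of the azide chain are gone on the right side.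

B: How high is the saddle point between these two ends?

A: No structure was relaxed in a solvent: each number there rests on single points at the gas-phase geometries and is set against the gas phase; energies are electronic, at B3LYP-D3(BJ)/def2-SVP, the barrier counted from the minimum at the reactant end of the path; 0.5 kcal/mol or less counts as about the same. For the step as drawn, the calculation finds a barrier of 37.1 kcal/mol in the gas phase.

B: The conductor-like model lowers the barrier by 0.7 kcal/mol in acetonitrile and lowers it by 0.4 kcal/mol in toluene: the second counts as about the same as in the gas phase.

A: SMD leaves the barrier unchanged to the tenth of a kcal/mol in acetonitrile and raises it by 0.1 kcal/mol in toluene: both count as about the same as in the gas phase.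

B: Between the conductor-like model and SMD the barrier differs most for acetonitrile: by 0.7 kcal/mol, SMD's being the higher.

A: The charges are IAO charges.

B: The labelled atoms are C2, the ring carbon bearing the aryl group, C4, the carbonyl carbon, and N6, N5 and N3, the azide chain from its inner to its terminal nitrogen; at them C2-N6 forms, C2-C4 and N6-N5 break, C4-N6 rises to a double bond and N5-N3 rises to a triple bond.

A: At the transition state the labelled atoms bear 0.40 e less charge, signs aside, than at the reactant end of the path. Of every 100 steps computed alike whose labelled atoms bear over 0.10 e less charge, signs aside, at the transition state, acetonitrile in the conductor-like model lowers the barrier in 31, leaves it about the same in 36 and raises it in 33: this step is one of the 31 with the lower barrier; in SMD acetonitrile leaves this step's barrier about the same. With the geometries unchanged, a better level, ωB97M-V/def2-TZVP, gives this step a gas-phase barrier of 29.3 kcal/mol.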